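Begin with the ring of five atoms in which the bonds change, and read it straight from the reaction as drawn: `[N-:9]=[N+:4]=[O:3].CO[C:5]1=[CH:1]CCCC1>>CO[C@:5]12CCCC[C@H:1]1[N:9]=[N:4][O:3]2`. As drawn, from left to right, this step is a 1,3-dipolar cycloaddition of nitrous oxide to an alkene. Walk round that ring with me. O3, N4 and N9 are the three-atom chain of `[N-]=[N+]=O`, while C5 and C1 are the two ends of the double bond in `CO[C:5]1=[CH:1]CCCC1`. That alkene is a six-membered carbon ring carrying a methoxy group. The group stands on C5.

What has to happen? O3 has to reach C5, and N9 has to reach C1. Those are the new bonds, O3-C5 and N9-C1. C5-C1 drops to a single bond, and O3-N4 drops to a single bond as well. What you get is `CO[C@]12CCCC[C@H]1N=NO2`, two rings sharing one edge.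

So you have the structures, and now you have two questions. How high is the pass that leads from the separated molecules to that product? And when somebody quotes "the barrier" of this saddle point, which number do they mean? Let us take the kinds of energy one rung at a time. Before any number appears, let us fix the convention: what follows is electronic energy at ωB97M-V/def2-TZVP on geometries from B3LYP-D3(BJ)/def2-SVP in the gas phase wherever nothing else is named, with each barrier counted from the separated molecules.

Start on the bottom rung, electronic energy alone. The calculation gives a 29.0 kcal/mol barrier in electronic energy above the separated molecules at ωB97M-V/def2-TZVP//B3LYP-D3(BJ)/def2-SVP in the gas phase.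

What happens on the next rung, with zero-point energy? Here you have a 29.7 kcal/mol barrier in electronic energy with zero-point energy above the separated molecules at ωB97M-V/def2-TZVP//B3LYP-D3(BJ)/def2-SVP in the gas phase. Put as a shift, going from electronic energy to electronic energy with zero-point energy at B3LYP-D3(BJ)/def2-SVP in the gas phase moves the barrier, counted from the separated molecules, by 0.7 kcal/mol, which counts as about the same.

Then comes enthalpy. The enthalpy of activation is the heat you must supply at constant pressure to carry the separated molecules to the saddle point. For this step you read a 29.0 kcal/mol barrier in enthalpy above the separated molecules at ωB97M-V/def2-TZVP//B3LYP-D3(BJ)/def2-SVP in the gas phase. Put the same way, going from electronic energy to enthalpy at B3LYP-D3(BJ)/def2-SVP in the gas phase moves the barrier, counted from the separated molecules, by 0.0 kcal/mol, which counts as about the same.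

And free energy? The next rung stands at a 40.7 kcal/mol barrier in free energy (harmonic, 1 atm) above the separated molecules at ωB97M-V/def2-TZVP//B3LYP-D3(BJ)/def2-SVP in the gas phase. As a shift, going from electronic energy to free energy (harmonic, 1 atm) at B3LYP-D3(BJ)/def2-SVP in the gas phase raises the barrier, counted from the separated molecules, by 11.7 kcal/mol.

How do the low modes enter? Treating them differently, you arrive at a 40.9 kcal/mol barrier in free energy (low modes after Grimme, 1 atm) above the separated molecules at ωB97M-V/def2-TZVP//B3LYP-D3(BJ)/def2-SVP in the gas phase.

The last rung is the standard state. Switching it for the harmonic treatment, you find a 38.8 kcal/mol barrier in free energy (harmonic, 1 M) above the separated molecules at ωB97M-V/def2-TZVP//B3LYP-D3(BJ)/def2-SVP in the gas phase. With the low modes treated as before, the same switch brings you to a 39.0 kcal/mol barrier in free energy (low modes after Grimme, 1 M) above the separated molecules at ωB97M-V/def2-TZVP//B3LYP-D3(BJ)/def2-SVP in the gas phase.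

Where does the path lead once the ring has closed? The step has a reaction energy in electronic energy between the minima at the two ends of the path at ωB97M-V/def2-TZVP//B3LYP-D3(BJ)/def2-SVP in the gas phase that comes to -15.8 kcal/mol. It also has a reaction energy in electronic energy between the minima at the two ends of the path at B3LYP-D3(BJ)/def2-SVP in the gas phase that comes to -8.1 kcal/mol.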